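`O=[C:8]([CH:7]=[N+:2]=[N-:6])[CH2:5]CCc1ccccc1`

Notes on one diazo ketone, reading the left side as drawn. C8 is a carbonyl carbon, double-bonded to its oxygen, with C7 and C5 as its two carbon neighbours. C7 is the diazo carbon: it bears one hydrogen and is double-bonded to N2. N2 carries the formal plus charge and N6, the terminal nitrogen, the formal minus charge. C5 is a methylene group, joined through two other methylene groups to a phenyl ring. The step as drawn: `O=[C:8]([CH:7]=[N+:2]=[N-:6])[CH2:5]CCc1ccccc1>>[N:6]#[N:2].O=[C:8]=[CH:7][CH2:5]CCc1ccccc1`.

As drawn, from left to right, this step is a Wolff rearrangement.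

One molecule on the left, two on the right. The small one is dinitrogen, `[N:6]#[N:2]`, built from N2 and N6 and carrying no formal charges. N2-N6, drawn double in the diazo group, is a triple bond here. The other is the ketene `O=[C:8]=[CH:7][CH2:5]CCc1ccccc1`, where C8 stands between the oxygen and C7, double-bonded to each. C8-C7 rises to a double bond. The new bond is C5-C7: C5 passes from C8 to C7, taking its chain with it. C5-C8 is gone, and C7-N2 is gone too. In the ketene, C7 bears its hydrogen and C5.

Each reaction energy is taken between the separate, relaxed molecules of the two sides; both levels are run on one set of geometries, from B3LYP-D3(BJ)/def2-SVP; the energies are electronic, in the gas phase.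

At B3LYP-D3(BJ)/def2-SVP this step's reaction energy is -20.9 kcal/mol; at B3LYP-D3(BJ)/def2-TZVP it is -26.7 kcal/mol; the shift is -5.8 kcal/mol.

Over 110 counted steps of this class, the median shift is -5.9 kcal/mol, with eight of ten between -6.4 kcal/mol and -5.3 kcal/mol; among those counted, this step lies inside that span.

With a further step of this class in hand, its reaction energy at B3LYP-D3(BJ)/def2-SVP less 5.9 kcal/mol stands for the one at B3LYP-D3(BJ)/def2-TZVP, with a margin of 0.6 kcal/mol (how far the span above reaches from its median); such a margin covers the move from one level to the other and says nothing of the error left at the second.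

For this step the rule yields -20.9 kcal/mol less 5.9 kcal/mol, that is -26.8 kcal/mol; the calculation at B3LYP-D3(BJ)/def2-TZVP has -26.7 kcal/mol, 0.1 kcal/mol away, inside the margin.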